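`C[CH:3](C)[N+:7](O[O-:5])=[CH2:6]`

The bonds to be made and broken, C3-O5 and C3-N7, belong to the rearrangement `C[CH:3](C)[N+:7](O[O-:5])=[CH2:6]>>C[CH:3](C)[O:5]O[N:7]=[CH2:6]`. A carbon-oxygen bond forms and a carbon-nitrogen bond breaks: this step and the other members of its class, steps that start from one molecule, taken from a public data set and computed anew, share this pattern of bonds. The class takes in which changing bonds share an atom and leaves out all else in a structure; in size the members go up to 10 non-hydrogen atoms. The reactant is one neutral molecule that carries two formal charges, a plus on N7 and a minus on O5. N7 has three neighbours: the methylene carbon C6 through a double bond, the secondary carbon C3 of an isopropyl group through a single bond, and an oxygen atom that links it to the terminal oxygen O5. C6 bears two hydrogens, and C3 bears one hydrogen and two methyl groups. O5 is bonded to the linking oxygen alone, and neither oxygen of the reactant bears a carbon. Both changing bonds meet at C3, which exchanges N7 as its partner for O5. In the product the new C3-O5 bond places the isopropyl group on the terminal oxygen, in an open chain where an oxygen-oxygen single bond stands between that group and N7. O5 now bears C3 and the linking oxygen, N7 now bears C6 and the linking oxygen, and neither atom carries a formal charge. The two barriers are taken from the minimum at the reactant end of the path; one level serves throughout, B3LYP-D3(BJ)/def2-SVP in the gas phase, for geometries and harmonic frequencies too; in this class one molecule passes through the saddle point. Vibrations keep half a quantum each even at absolute zero: the zero-point energy; its change on the way to the saddle point goes into the barrier. In electronic energy the barrier is 31.8 kcal/mol, with zero-point energy 30.1 kcal/mol: this step's correction comes to -1.7 kcal/mol. Counted over 137 of the class's steps, the correction has a median of -2.1 kcal/mol; the middle four fifths reach from -2.7 kcal/mol to -0.9 kcal/mol; the step told here lies inside that range. With only the electronic barrier of a further step in hand: take off 2.1 kcal/mol, keep 1.2 kcal/mol as margin; at least four of five counted steps lay inside. 31.8 kcal/mol less 2.1 kcal/mol leaves 29.7 kcal/mol; computed: 30.1 kcal/mol; the gap, 0.4 kcal/mol, lies inside the margin.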